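On the board we have a conjugated diene that carries an aminooxy group on an inner carbon, a terminal methylene beside it and a hydroxyl group at the other end of the chain: `C=[C:2]([O:3]N)/[CH:8]=[CH:1]/O>>C=[C:2]=[CH:8][CH:1](O)[O:3]N`. In the product the aminooxy group sits on the carbon that holds the hydroxyl group, and an allene is drawn where the diene was. C1-O3 forms and C2-O3 breaks, within a ring of four reacting atoms.

Bond by bond, the Wiberg order (IAO basis, at B3LYP-D3(BJ)/def2-SVP) at the reactant end of the path, then at the transition state, then at the product end: C1-O3 0.01, 0.40, 0.96; C2-O3 1.02, 0.37, 0.00; C1-C8 1.74, 1.25, 0.97; C2-C8 1.09, 1.53, 1.91.

O3 is the oxygen of the aminooxy group, the one atom common to the new bond and the broken bond, and among the bonds that form or break the one furthest along at the transition state is C2-O3, which breaks, at 64% of its change in bond order; the one least far along is C1-O3, which forms, at 42%. The synchronicity at the transition state is 0.78: it is counted only over the bonds that form or break (C1-O3 and C2-O3), not over those that only change their order, and 1 would mean that all of them have gone through the same share of their change in bond order.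

The IAO charges on the labelled atoms, at B3LYP-D3(BJ)/def2-SVP, in e, again at the reactant end of the path, the transition state and the product end: C1 0.08, 0.21, 0.28; C8 -0.25, -0.30, -0.22; C2 0.22, 0.16, 0.06; O3 -0.28, -0.39, -0.31.

O3 keeps its amino nitrogen as a neighbour all along the path while it changes its carbon partner, and among the labelled atoms O3 has become more negative by 0.11 e on the way to the transition state, more than any other. C1 is the chain-end carbon that already bears the hydroxyl group and is joined to C8 by the drawn double bond. Here the largest shift toward positive charge among the labelled atoms on the way to the transition state is C1's: 0.13 e.

The Wiberg orders of an atom's own changing bonds, summed at the reactant end of the path, then at the transition state, then at the product end: O3 (C1-O3 and C2-O3): 1.03, 0.77, 0.96, with its lowest value at the transition state; C1 (C1-O3 and C1-C8): 1.75, 1.65, 1.93, with its lowest value at the transition state.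

For the passage of the aminooxy oxygen from C2 to C1 we arrive at a barrier of 67.3 kcal/mol in electronic energy above the minimum at the reactant end of the path at ωB97M-V/def2-TZVP//B3LYP-D3(BJ)/def2-SVP in the gas phase.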